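Four bonds change hands when ketene meets the amino alcohol carbon of a methacrolein-derived hemiaminal: `[O:10]=[C:7]=[CH2:4].C=C(C)[CH:2]([OH:1])[NH2:6]>>C=C(C)[CH:2]=[O:1].[CH3:4][C:7](=[O:10])[NH2:6]`. C4-H1 forms and C7-N6 forms, while H1-O1 breaks and N6-C2 breaks. The drawn products are the unsaturated aldehyde and acetamide. In the computed path, at either end of the path the molecules lie side by side in one complex.

Atom by atom, the IAO charge, at B3LYP-D3(BJ)/def2-SVP, in e at the reactant end of the path, then at the transition state, then at the product end: H1 0.34, 0.27, 0.16; O1 -0.54, -0.53, -0.41; C2 0.20, 0.22, 0.24; N6 -0.56, -0.32, -0.49; C7 0.45, 0.40, 0.44; C4 -0.54, -0.54, -0.44; O10 -0.28, -0.46, -0.50.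

N6 is the amino nitrogen, attached to the carbinol carbon C2 on the left of the arrow and to the carbonyl carbon C7 on the right. For this nitrogen the calculation finds that at the transition state N6 is more positive than at the reactant end of the path, by 0.24 e, and than at the product end, by 0.17 e. O10 is the ketene oxygen on the left of the arrow and the amide oxygen on the right, and it is the one labelled atom outside the six-membered ring of reacting atoms. On that side of the ketene, the largest shift toward negative charge among the named atoms on the way to the transition state is O10's: 0.18 e.

The Wiberg bond orders (IAO basis, at B3LYP-D3(BJ)/def2-SVP) of the bonds that change, again at the reactant end of the path, the transition state and the product end: C4-H1 0.03, 0.39, 0.94; C7-N6 0.03, 0.83, 1.22; H1-O1 0.83, 0.47, 0.00; N6-C2 0.99, 0.66, 0.00; C2-O1 0.98, 1.23, 1.85; C4-C7 1.72, 1.27, 0.98; C7-O10 2.05, 1.73, 1.70.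

The nitrogen sits between the bond to C7 and the bond to C2, and the hydroxyl hydrogen H1 sits between O1 and the methylene carbon C4. Among these four, of the bonds that form or break, C7-N6, which forms, has come furthest at the transition state, 68% of its change in bond order, and N6-C2, which breaks, least, 33%. C4-H1 and H1-O1 make up 51% and 47% of the stretching of the four forming and breaking bonds in the transition state's imaginary mode (1098i cm-1): the largest shares. Reactant end of the path, transition state, product end: in that order, the sum of the Wiberg orders of the changing bonds that end at one atom: N6 (C7-N6 and N6-C2): 1.02, 1.49, 1.22, the transition state's the highest of the three. Highest at the transition state, by 0.10 or more against both ends, in 97, neither highest nor lowest by that much in 2, lowest in 1: that is how the sum of the orders of an atom's changing bonds stands in every 100 labelled nitrogen and oxygen atoms, in the steps computed for this set as this one was, that have two or more such bonds and are more positive at the transition state than at either end of the path; N6 is among the 97 with the highest sum at the transition state.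

For the transfer of the amino group to the ketene carbon the computed result is a barrier of 11.2 kcal/mol in electronic energy above the separated molecules at ωB97M-V/def2-TZVP//B3LYP-D3(BJ)/def2-SVP in the gas phase.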